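A: Start from the drawings. The amino member is `C/[C:3]([C:5](=[O:7])[NH2:6])=[C:8](/C)N`, the hydrogen member is `C/[CH:8]=[C:3](/C)[C:5](=[O:7])[NH2:6]`. In each, C5 carries O7 and the amide nitrogen N6, C3 carries a methyl group, and C8 carries a methyl group too.

B: And the one change?

A: It sits on C8 itself, an atom that receives a bond. There an amino group replaces hydrogen. In the step, C8-N6 forms and C5-N6 breaks, and the reacting atoms make a ring of four. For the amino member the whole step is `C/[C:3]([C:5](=[O:7])[NH2:6])=[C:8](/C)N>>C[C:3](=[C:5]=[O:7])[C:8](C)(N)[NH2:6]`.

B: What would one expect from the structures alone?

A: The forecaster reasoned that the tight ring should make both climbs costly. It thought that the amino group would push electron density through C3 toward the carbonyl and would leave C8 partly cationic. The forecaster argued that the migrating nitrogen would then attack a carbon ready for it. It reasoned that the remaining fragment would be prepared to release N6 and become the ketene. The forecaster held that the same conjugation would also steady the amino reactant, so it expected a damped effect in favour of the amino member.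

B: Conventions, please, ahead of any energy.

A: Throughout, the level is ωB97M-V/def2-TZVP//B3LYP-D3(BJ)/def2-SVP in the gas phase and the energies are given in electronic energy, unless something else is named; a barrier is counted from the minimum at the reactant end of the path. On the direction, the blind forecast that the amino member would have the lower barrier holds: the barrier in electronic energy above the minimum at the reactant end of the path at ωB97M-V/def2-TZVP//B3LYP-D3(BJ)/def2-SVP in the gas phase for the amino member, 45.7 kcal/mol, is lower than that for the hydrogen member, 62.4 kcal/mol.

B: How wide is the gap?

A: The calculation gives it directly: the barrier in electronic energy above the minimum at the reactant end of the path at ωB97M-V/def2-TZVP//B3LYP-D3(BJ)/def2-SVP in the gas phase of the amino member lies 16.7 kcal/mol below that of the hydrogen member.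

B: Now the transition states. What about the carbon that was changed?

A: A word on definitions: the charges are IAO charges and the bond orders are of Wiberg's kind, in the IAO basis, at B3LYP-D3(BJ)/def2-SVP. For that carbon, the charge on C8 at the transition state of the amino member, 0.29 e, is more positive than that at the transition state of the hydrogen member, 0.07 e.

B: And the nitrogen that migrates?

A: By the calculation, the charge on N6 at the transition state of the amino member, -0.45 e, is more negative than that at the transition state of the hydrogen member, -0.41 e.

B: How do the two bonds to N6 stand?

A: In the calculated structure, N6-C8 is further along than C5-N6 at the transition state of the hydrogen member. As for how evenly the bonds change, the synchronicity at the transition state of the amino member, 0.81, is larger than that at the transition state of the hydrogen member, 0.75.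

B: Anything held in common?

A: Yes, the two members are about the same in the mean share of their change in bond order that the two forming and breaking bonds have made and the charge on C5, all at the transition state.

B: Where does each step end?

A: According to the calculation, the reaction energy in electronic energy between the minima at the two ends of the path at ωB97M-V/def2-TZVP//B3LYP-D3(BJ)/def2-SVP in the gas phase for the hydrogen member, 22.7 kcal/mol, is lower than that for the amino member, 25.1 kcal/mol.

B: That leaves the size that was guessed.

A: On the size, the blind forecast of 6.0 kcal/mol for the gap by which the amino member would lie below the other, both barriers taken in electronic energy above the minimum at the reactant end of the path at ωB97M-V/def2-TZVP//B3LYP-D3(BJ)/def2-SVP in the gas phase, came out 10.7 kcal/mol too small.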